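`C[C:2](=O)[CH2:3]/[C:1](C)=[N:6]/N`

C2-N6 is the bond that has to form. C3-C2 is the bond that has to break. The reaction as drawn is `C[C:2](=O)[CH2:3]/[C:1](C)=[N:6]/N>>C[C:2](=O)[N:6](N)[C:1](C)=[CH2:3]`. The steps classed with this one are steps that start from one molecule, taken from a public data set and computed anew; they share one pattern of bonds with it: a carbon-nitrogen bond forms, a carbon-carbon bond breaks, a carbon-carbon single bond becomes a double bond and a carbon-nitrogen double bond becomes a single bond. For the class it counts which bonds change and which of them share an atom, nothing else in the molecule; no member has more than 10 non-hydrogen atoms.

The reactant is a hydrazone on a chain of five carbons. C2 is a ketone carbon: it bears a methyl group and a double bond to oxygen, and with these it makes up an acetyl group. C3 is a methylene carbon with two hydrogens, bonded to C2 on one side and to C1 on the other. C1 bears a further methyl group and a double bond to N6, and N6 bears an amino group. In the reactant C3 and C1 stand between C2 and N6, which share no bond. C3-C1 rises to a double bond and C1-N6 drops to a single bond in the same step. At the saddle point C2, C3, C1 and N6 make up a ring of four atoms. The product has the acetyl group on N6, which now bears the amino group and C1 as well. C1 now carries C3 as a methylene end, joined through the double bond, beside its methyl group and N6.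

In this class one molecule passes through the saddle point; level, geometries and harmonic frequencies: B3LYP-D3(BJ)/def2-SVP, gas phase; both barriers count from the minimum at the reactant end of the path. Vibrations keep half a quantum each even at absolute zero: the zero-point energy; its change on the way to the saddle point goes into the barrier. This step has an electronic barrier of 50.4 kcal/mol; with zero-point energy it stands at 48.6 kcal/mol: a correction of -1.8 kcal/mol. 281 of this class's steps give a median correction of -2.1 kcal/mol; their middle four fifths span -3.2 kcal/mol to -1.4 kcal/mol; the step told here lies inside that range. The rule to carry over: electronic barrier less 2.1 kcal/mol gives the barrier with zero-point energy, within 1.1 kcal/mol for at least four in five counted steps. Checked on this step itself: 48.3 kcal/mol from the rule, 48.6 kcal/mol from the calculation, a distance of 0.3 kcal/mol, inside the margin.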